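Take a look with me at `C[CH:9]=[CH2:3].O=[CH:6][NH:2]O>>C[C@@H:9]([CH:6]=O)[CH2:3][NH:2]O`, and start with what you can read off the drawing: a methyl group sits on C9, C3 is the bare methylene end of the same double bond, C6 carries a hydrogen and a doubly bonded oxygen, and N2 carries a hydrogen and a hydroxyl group. A carbon-carbon bond forms, a carbon-nitrogen bond forms, a carbon-nitrogen bond breaks and a carbon-carbon double bond becomes a single bond: this step and the other members of its class, steps that start from two molecules, taken from a public data set and computed anew, share this pattern of bonds. Membership goes by the changing bonds and by which of them share an atom, not by what else the molecules bear; the largest member has 10 non-hydrogen atoms.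

What are the two molecules? On one side you have propene, a three-carbon alkene. On the other you have formamide with a hydroxyl group on its nitrogen, and N2-C6 is its amide bond. Which atoms pair up? Each end of the alkene takes one end of the amide bond: C9-C6 forms, C3-N2 forms and N2-C6 breaks, while C9-C3 drops to a single bond. At the saddle point, C9, C3, N2 and C6 make up a ring of four atoms. And what do you get? An aldehyde whose carbon, C6, now bears C9, with C9 a stereocentre as drawn, holding the methyl group, a hydrogen, C6 and C3. C3 is now a methylene carbon that bears N2, and N2 now bears C3 in place of C6.

Barriers from the separated molecules, in electronic energy, in the gas phase, on geometries optimised at B3LYP-D3(BJ)/def2-SVP. The barrier of this step: 50.4 kcal/mol at B3LYP/def2-SVP; 45.2 kcal/mol at B3LYP-D3(BJ)/def2-SVP; the move, -5.2 kcal/mol. For that change the class's median is -7.1 kcal/mol over 217 steps computed alike; eight of ten lie between -9.3 kcal/mol and -5.9 kcal/mol; this step lies over the upper end of that span. The barrier at B3LYP-D3(BJ)/def2-SVP of a next step computed alike is estimated by its barrier at B3LYP/def2-SVP with the class's median added, give or take 2.2 kcal/mol: it held in eight of ten or more of these steps. For this step the sum of 50.4 kcal/mol and the median is 43.3 kcal/mol; the barrier at B3LYP-D3(BJ)/def2-SVP is 45.2 kcal/mol, 1.9 kcal/mol away, within the allowance; without the median the distance is 5.2 kcal/mol; the allowance is the greater distance from the median to an end of the span, so a step past the end nearer the median may still lie within it. The 217 steps counted include this step.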